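`N1(C[CH2:3][N:4]([C:6](=[O:2])[C@:1](O)(C)C(F)(F)F)[CH2:5]C1)c1cc(ccn1)[N+]([O-])=O`

Across this step every bond stays in place: C1 keeps its methyl, hydroxyl and trifluoromethyl groups, and the piperazine ring keeps the nitropyridyl group on its far nitrogen. `N1(C[CH2:3][N:4]([C:6](=[O:2])[C@:1](O)(C)C(F)(F)F)[CH2:5]C1)c1cc(ccn1)[N+]([O-])=O` The moving part is the acyl group on ring nitrogen N4, which turns about C6-N4 and carries O2 and C1 past the ring carbons C3 and C5. The motion is a turn around the carbon-nitrogen bond of a tertiary amide. Two forms of the amide flank the step, and one saddle point joins them. A neural network potential named OrbMol v2 supplied coordinates and energies.

The forecaster saw the drawing, the kind of step and a note on the starting form, and no number. It reasoned that C6-N4 was an amide bond whose partial double character was lost at the saddle, where the nitrogen lone pair turned out of conjugation with the carbonyl and N4 pyramidalized. It judged that the quaternary C1 crowded whichever of C3 and C5 lay syn to it, and that releasing this strain lowered the barrier appreciably below that of a plain dialkyl amide. It thought the trifluoromethyl group raised the barrier slightly by making C6 more electrophilic, while the remote nitropyridyl group did little to N4. It supposed that the hydroxyl on C1 hydrogen-bonded to O2 at the start and turned toward the lone pair of N4 at the saddle, the two changes roughly offsetting with a small net lowering. It took the two end states as nearly equivalent, with a profile close to symmetric. It pictured the axis growing at the saddle into a nearly single bond to an acyl carbon, with crowding adding slightly.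

OrbMol v2 mimics ωB97M-V with def2-TZVPD. The geometry comes first. In the form it leaves C5 stands on the side of O2, and in the form it reaches C3 does. In the form it leaves the dihedral angle O2-C6-N4-C5 is about 0°, at the saddle point 64°, in the form it reaches about 180°. The torsion O2-C6-N4-C3 moves from about 180° through -63° at the saddle point to about 0°. At the saddle point both groups on N4 lean toward O2, one on each face of the carbonyl plane. C6-N4 comes to 1.42 Å at the saddle point, against 1.35 Å in the form it leaves and 1.35 Å in the form it reaches. For the axis at the saddle point the guess came to 1.45 Å, 0.03 Å too long. The sum of the three bond angles at N4 reads about 335° at the saddle point, against 360° in the form it leaves and 360° in the form it reaches. C6-C1 moves from 1.56 Å through 1.54 Å at the transition state to 1.56 Å. C6-O2 passes from 1.23 Å through 1.20 Å at the saddle point to 1.22 Å.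

The energies come next. Values are gas-phase electronic energy, counted from the starting form, save where noted. The crossing costs a 15.1 kcal/mol barrier in electronic energy. One starting conformer underlies the barrier. On the barrier in electronic energy the forecaster said 14.0 kcal/mol, which is 1.1 kcal/mol too low. The step also carries a free energy barrier of 14.5 kcal/mol at 298 K and one atmosphere (low modes treated after Grimme). The end lies at 0.3 kcal/mol in electronic energy against the start, which counts as level. In free energy at 298 K, the end minus the start is 0.5 kcal/mol. Only one of the two ways over the top was calculated.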